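In `C[N+:9]([C-:2](c1ccc(Br)cc1)[CH:5]=[CH2:8])=[CH2:6]>>C[N:9]1[C:2](c2ccc(Br)cc2)=[CH:5][CH2:8][CH2:6]1`, the one bond that has to be made is C6-C8, and no bond has to be broken outright. The step drawn here, read from left to right, is a 1,5-electrocyclisation of a C-vinyl azomethine ylide. On the left stands an open-chain ylide with two formal charges, the positive one on N9 and the negative one on C2. N9 bears a methyl group, is double-bonded to the methylene carbon C6 and is singly bonded to C2. C2 carries a para-bromophenyl group and the vinyl group made up of C5 and C8, with C8 as its methylene end. On the right stands a neutral dihydropyrrole, a five-membered ring of N9, C2, C5, C8 and C6. The new bond joins two carbons that each carry two hydrogens, C6 from the nitrogen side and C8 from the vinyl side. N9-C6 drops to a single bond. C5-C8 drops to a single bond as well, and C2-C5 rises to a double bond. In the product, that double bond lies in the ring, with the para-bromophenyl group and N9 on C2 and one hydrogen on C5. The energies are electronic, in the gas phase; only the level of the energy changes: the geometries are those of B3LYP-D3(BJ)/def2-SVP; reaction energies are differences between the reactant and the product, each at its lowest located minimum. From M06-2X/def2-TZVP to ωB97M-V/def2-TZVP this step's reaction energy goes from -42.2 kcal/mol to -46.5 kcal/mol; that is a shift of -4.3 kcal/mol. For this class (124 counted steps), the median shift is -3.5 kcal/mol, with eight of ten between -4.4 kcal/mol and -2.1 kcal/mol; among those counted, this step lies inside that span. As to a further step of the class, take 3.5 kcal/mol off its reaction energy at M06-2X/def2-TZVP to estimate the one at ωB97M-V/def2-TZVP, usually to within 1.4 kcal/mol, as far as that span reaches from the median; the margin tells how well the one level can stand in for the other in this class, not how accurate either is. On this step: -42.2 kcal/mol less 3.5 kcal/mol gives -45.7 kcal/mol, where ωB97M-V/def2-TZVP gives -46.5 kcal/mol, a gap of 0.8 kcal/mol, inside the margin.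

How often such an estimate holds was counted on some computed cases of the class; for further cases it may hold less often.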